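Which groups sit on the reacting atoms of `CO[CH2:4][CH2:2][Se@@:7](C)=[O:5]>>CO[CH:4]=[CH2:2].C[Se:7][OH:5]`? C4 carries the methoxy group, H4 and one further hydrogen. C2 is a methylene carbon between C4 and Se7. Se7 carries a methyl group and the doubly bonded O5, and it is a stereocentre as drawn.

The step drawn here, read from left to right, is a selenoxide syn elimination.

What is the molecule on the left? `COCC[Se@@](C)=O` is a selenoxide whose selenium bears a methyl group and a two-carbon chain ending in the methoxy group.

What stands on the right? There are two separate molecules. `[CH2:2]=[CH:4]OC` is methyl vinyl ether, with the methoxy group on C4. `C[Se:7][OH:5]` is methaneselenenic acid, in which Se7 is singly bonded to a hydroxyl group made up of O5 and the former H4.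

Which bonds change between the two sides? H4-O5 is the new bond. H4-C4 breaks, and C2-Se7 breaks. C4-C2 rises to a double bond.

Each reaction energy is taken between the separate, relaxed molecules of the two sides; electronic energies in the gas phase are used throughout; only the level of the energy changes: the geometries are those of B3LYP-D3(BJ)/def2-SVP. From B3LYP/def2-SVP to B3LYP-D3(BJ)/def2-SVP this step's reaction energy goes from -7.4 kcal/mol to -1.0 kcal/mol; the shift is +6.4 kcal/mol. Over 99 counted steps of this class, the same change of level shifts the reaction energy by +8.2 kcal/mol in the median, by +6.4 kcal/mol to +11.7 kcal/mol in eight of ten; among those counted, this step lies at the lower end of that span. Given a further step of the class, add 8.2 kcal/mol to its reaction energy at B3LYP/def2-SVP to estimate the one at B3LYP-D3(BJ)/def2-SVP, usually to within 3.5 kcal/mol (how far the span above reaches from its median); such a margin covers the move from one level to the other and says nothing of the error left at the second. On this step: -7.4 kcal/mol plus 8.2 kcal/mol gives 0.8 kcal/mol; the value computed at B3LYP-D3(BJ)/def2-SVP is -1.0 kcal/mol, 1.8 kcal/mol away, inside the margin.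

How often such an estimate holds was counted on some computed cases of the class; for further cases it may hold less often.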